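Student: What exactly is "the barrier" of this step, when one saddle point can be quoted as several different numbers?

Tutor: Let us take it slowly, beginning with the groups on the reacting atoms in `Clc1ccc([N:1]=[N+:6]=[N-:5])cc1.C[Se][CH:3]=[CH2:4]>>C[Se][C@H:3]1[N:5]=[N:6][N:1](c2ccc(Cl)cc2)[CH2:4]1`. N1 of the azide carries the chlorophenyl ring, and N5 is the bare terminal nitrogen. C3 of the alkene carries the methylseleno group, while C4 is a plain methylene end. Two bonds form, N1-C4 and N5-C3. The drawn product is a ring of five atoms: C3, N5, N6, N1 and C4.

As drawn, from left to right, this step is a 1,3-dipolar cycloaddition of an azide to an alkene.

What should such a pair of partners do? The forecaster reasoned that the selenium lone pair would push electron density into the double bond and make C4 the more nucleophilic carbon. It reasoned that the terminal N5 should like the electron-rich carbon. Joining N5 to C3 would then be the less favoured orientation, and the barrier should be somewhat higher for it. The forecaster argued that the chlorine would help slightly by pulling on the azide. The forecaster judged that trading two pi bonds for two sigma bonds would make the whole step strongly downhill.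

In what comes next, unless the sentence names something else, read every energy as electronic energy at ωB97M-V/def2-TZVP on geometries from B3LYP-D3(BJ)/def2-SVP in the gas phase and every barrier as measured from the separated molecules. The calculation places the saddle point at a 21.0 kcal/mol barrier at ωB97M-V/def2-TZVP//B3LYP-D3(BJ)/def2-SVP in the gas phase, in electronic energy, above the separated molecules. The blind forecast of 21.0 kcal/mol for the barrier in electronic energy above the separated molecules at ωB97M-V/def2-TZVP//B3LYP-D3(BJ)/def2-SVP in the gas phase proved exactly right, which counts as a hit.

That is the bare starting value, so now walk through the kinds of energy one at a time. The next rung is a 21.9 kcal/mol barrier at ωB97M-V/def2-TZVP//B3LYP-D3(BJ)/def2-SVP in the gas phase, in electronic energy with zero-point energy, above the separated molecules. Enthalpy is the rung behind it, with a 21.6 kcal/mol barrier at ωB97M-V/def2-TZVP//B3LYP-D3(BJ)/def2-SVP in the gas phase, in enthalpy, above the separated molecules. At B3LYP-D3(BJ)/def2-SVP in the gas phase, enthalpy in place of electronic energy moves the barrier, counted from the separated molecules, by 0.6 kcal/mol: the two values count as about the same.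

Then comes a 33.7 kcal/mol barrier at ωB97M-V/def2-TZVP//B3LYP-D3(BJ)/def2-SVP in the gas phase, in free energy (harmonic, 1 atm), above the separated molecules. At B3LYP-D3(BJ)/def2-SVP in the gas phase, free energy (harmonic, 1 atm) in place of electronic energy raises the barrier, counted from the separated molecules, by 12.7 kcal/mol. Handling the low modes after Grimme yields a 35.2 kcal/mol barrier at ωB97M-V/def2-TZVP//B3LYP-D3(BJ)/def2-SVP in the gas phase, in free energy (low modes after Grimme, 1 atm), above the separated molecules.

One choice remains. The standard state is the reference concentration at which a free energy is quoted, for a dissolved molecule a fixed number of moles per litre in place of a fixed gas pressure. With harmonic modes, that choice yields a 31.8 kcal/mol barrier at ωB97M-V/def2-TZVP//B3LYP-D3(BJ)/def2-SVP in the gas phase, in free energy (harmonic, 1 M), above the separated molecules. With the low modes after Grimme, it yields a 33.4 kcal/mol barrier at ωB97M-V/def2-TZVP//B3LYP-D3(BJ)/def2-SVP in the gas phase, in free energy (low modes after Grimme, 1 M), above the separated molecules.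

Last, look at where the step leads. The path ends with a reaction energy of -26.0 kcal/mol at ωB97M-V/def2-TZVP//B3LYP-D3(BJ)/def2-SVP in the gas phase, in electronic energy, between the minima at the two ends of the path. The same path has a reaction energy of -21.4 kcal/mol at B3LYP-D3(BJ)/def2-SVP in the gas phase, in electronic energy, between the minima at the two ends of the path. The two sides show a reaction energy of -31.2 kcal/mol at ωB97M-V/def2-TZVP//B3LYP-D3(BJ)/def2-SVP in the gas phase, in electronic energy, between the separate, relaxed molecules of the two sides. The blind forecast of -31.0 kcal/mol for the reaction energy in electronic energy between the separate, relaxed molecules of the two sides at ωB97M-V/def2-TZVP//B3LYP-D3(BJ)/def2-SVP in the gas phase proved 0.2 kcal/mol too high, which counts as a hit.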